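Take this reaction and look at the groups on its reacting atoms: `C[Si](C)(C)C[C:6]([C-:5](C#N)[N+:4](C)=[CH2:8])=[O:7]>>C[Si](C)(C)C[C:6]1=[C:5](C#N)[N:4](C)[CH2:8][O:7]1`.

As drawn, from left to right, this step is a ring closure of an acyl azomethine ylide to a 4-oxazoline.

What sits where on the left side, then? C5 carries the formal negative charge and a cyano group, and you find it bonded to both N4 and C6. N4 carries the formal positive charge and a methyl group, and a double bond joins it to C8, a methylene end with two hydrogens. C6 holds O7 by a double bond and bears a trimethylsilylmethyl group. Which new bond do you draw? C8-O7 forms, joining the methylene end to the oxygen. What must happen to the double bonds? N4-C8 drops to a single bond, C6-O7 drops to a single bond, and C5-C6 rises to a double bond. Where do the formal charges go? You see neither of them on the right, where N4 and C5 are drawn neutral. What ring do you get? The product has a five-membered ring of O7, C6, C5, N4 and C8.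

The geometries are those optimised in the gas phase, and a solvent model enters by single-point energies on them; all barriers rest on electronic energies from B3LYP-D3(BJ)/def2-SVP; each barrier stands above the reactant at its lowest located minimum.

From a conductor-like polarizable continuum model of acetonitrile to the SMD (solvation model based on density) continuum model of acetonitrile this step's barrier goes from 9.5 kcal/mol to 8.9 kcal/mol: a change of -0.6 kcal/mol.

With 43 steps of this class counted, the same change of model shifts the barrier by -0.5 kcal/mol in the median, and by -0.7 kcal/mol to -0.4 kcal/mol in eight of ten; this step belongs to those counted and lies within that span.

Turning to a further step of this class, the barrier in the conductor-like model of acetonitrile less 0.5 kcal/mol serves as the estimate of the one in the SMD model of acetonitrile; the margin on that is 0.2 kcal/mol (so far does the span reach from its median); the margin is on the shift alone, not on how true either model is.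

Carried out on this step, the rule gives 9.5 kcal/mol less 0.5 kcal/mol, that is 9.0 kcal/mol, beside 8.9 kcal/mol computed in the SMD model of acetonitrile, a distance of 0.1 kcal/mol, inside the margin; with nothing taken off the gap would be 0.6 kcal/mol.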